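The forecaster thought of a cheletropic extrusion of sulfur dioxide the moment it saw the ring. Both carbon-sulfur bonds should break in a single concerted step. The double bond would shift to give a diene, and the sulfur fragment should leave as the neutral dioxide. The forecaster reasoned that this extrusion would be thermally allowed and suprafacial on the diene.

What do the structures themselves show? The reactant is `CC(C)(C)[C:7]1=[CH:6][CH2:4][S:5](=O)(=O)[CH2:9]1`, a five-membered ring in which S5 stands between the methylene carbons C4 and C9 and carries two oxygens. C4 is joined to C6, C9 is joined to C7, and C6 and C7 share the double bond of the ring. The tert-butyl group stands on C7. The products are the diene `[CH2:4]=[CH:6][C:7](=[CH2:9])C(C)(C)C` and sulfur dioxide, `O=[S:5]=O`. C4-S5 and C9-S5 break. C4-C6 rises to a double bond. C7-C9 rises to a double bond. C6-C7 drops to a single bond.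

What should the tert-butyl group do to the barrier? The forecaster reasoned that a group on C7 would leave the mechanism unchanged, since C7 would lose no bond to sulfur. The group should stabilize the developing diene. That effect should lower the barrier by a small amount relative to the parent ring.

Where should the transition state lie, and how should the two breaking bonds compare there? The forecaster expected them to lengthen together, and it pictured a central transition state. The forecaster reasoned that C9-S5 would be a little longer than C4-S5, since breaking it would build the more substituted end of the diene.

How high is the climb, then? What follows is electronic energy at ωB97M-V/def2-TZVP on geometries from B3LYP-D3(BJ)/def2-SVP in the gas phase wherever nothing else is named, with each barrier counted from the reactant at its lowest located minimum. The extrusion as a whole carries a 21.8 kcal/mol reaction energy in electronic energy between the separate, relaxed molecules of the two sides at ωB97M-V/def2-TZVP//B3LYP-D3(BJ)/def2-SVP in the gas phase. For the passage over the saddle point, the calculation finds a barrier in electronic energy above the reactant at its lowest located minimum at ωB97M-V/def2-TZVP//B3LYP-D3(BJ)/def2-SVP in the gas phase that comes to 35.8 kcal/mol. The blind forecast of 33.0 kcal/mol for the barrier in electronic energy above the reactant at its lowest located minimum at ωB97M-V/def2-TZVP//B3LYP-D3(BJ)/def2-SVP in the gas phase lies 2.8 kcal/mol under the calculated value.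

How far does the bond from sulfur to C4 stretch? The optimised structures have C4-S5 measuring 1.84 Å at the reactant end of the path and C4-S5 measuring 2.42 Å at the transition state. The forecast of 2.32 Å for C4-S5 is 0.10 Å shorter than the calculated value and counts as a hit.

The bond from sulfur to C9 is the next question. Here the computed path has C9-S5 measuring 1.83 Å at the reactant end of the path and C9-S5 measuring 2.18 Å at the transition state. The forecast of 2.40 Å for C9-S5 is 0.22 Å longer than the calculated value.

How do the two bonds stand beside each other at the saddle point? C9-S5 at the transition state, 2.18 Å, is shorter than C4-S5, 2.42 Å. The forecast that C9-S5 would be the longer of the two does not hold.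

What do the electrons do on the way there? Charges are IAO charges and bond orders are Wiberg bond orders in the IAO basis, at B3LYP-D3(BJ)/def2-SVP. The calculation sets a charge of 1.92 e on S5 at the reactant end of the path beside a charge of 1.52 e on S5 at the transition state. At the methylene end next to C6 it sets a charge of -0.44 e on C4 at the reactant end of the path beside a charge of -0.30 e on C4 at the transition state. At the methylene end next to C7 it sets a charge of -0.45 e on C9 at the reactant end of the path beside a charge of -0.35 e on C9 at the transition state.

What remains of the two bonds to sulfur? The bond order of C9-S5 at the transition state, 0.43, is larger than that of C4-S5, 0.30. The carbon chain of the coming diene shows a C4-C6 bond order of 1.44 at the transition state, a C7-C9 bond order of 1.31 and a C6-C7 bond order of 1.45.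

How far along the path does that place the saddle point? C4-S5 stands at 60% of its change in bond order, and C9-S5 stands at 47% of its change in bond order. On average the two breaking bonds stand at 54% of their change in bond order. The blind forecast that the transition state would be central holds: the transition state is central.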